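In `[H]/N=[C:1](\[NH2:5])[CH2:3][C:9](=C)CC>>N=[C:1]=[CH2:3].C=[C:9](CC)[NH2:5]`, C9-N5 forms, C3-C9 breaks and C1-N5 breaks. What changes in this step is this: a carbon-nitrogen bond forms, a carbon-carbon bond breaks, a carbon-nitrogen bond breaks and a carbon-carbon single bond becomes a double bond; the class of this step holds steps that start from one molecule, taken from two public data sets and computed anew, that share one pattern of such changes with it. Membership goes by the changing bonds and by which of them share an atom, not by what else the molecule bears; the largest member has 10 non-hydrogen atoms.

What is the starting molecule? It is a single open-chain amidine, `[H]/N=[C:1](\[NH2:5])[CH2:3][C:9](=C)CC`. C1 carries two nitrogens: the amino nitrogen N5 and an imine nitrogen with one hydrogen. C1 is also bonded to the methylene carbon C3, and C3 links it to C9.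

What sits at C9? This carbon bears a terminal methylene through a double bond and an ethyl group. In the reactant it has no bond to any nitrogen, and N5 stands three bonds away from it along the chain, through C1 and C3.

What becomes of the chain? The amino group ends on C9 and the chain is cut between C3 and C9. C3-C1 rises to a double bond. At the saddle point C1, C3, C9 and N5 form a ring of four atoms.

What comes out? There are two molecules: the ketenimine `[CH2:3]=[C:1]=N`, in which C1 now bears two double bonds, and the enamine `C=[C:9]([NH2:5])CC`, in which C9 now bears the amino group.

Both barriers count from the minimum at the reactant end of the path, at B3LYP-D3(BJ)/def2-SVP in the gas phase, with geometries and harmonic frequencies of that level; in this class one molecule passes through the saddle point. No vibration is ever at rest; what all of them keep at absolute zero is the zero-point energy, and its change enters the barrier. This step's barrier: 92.9 kcal/mol in electronic energy, 89.9 kcal/mol with zero-point energy; the correction is -3.0 kcal/mol. 387 of this class's steps give a median correction of -2.6 kcal/mol; their middle four fifths span -3.4 kcal/mol to -1.6 kcal/mol; the step told here lies inside that range. The rule to carry over: electronic barrier less 2.6 kcal/mol gives the barrier with zero-point energy, within 1.0 kcal/mol for at least four in five counted steps. Applied here the rule yields 90.3 kcal/mol, the calculation 89.9 kcal/mol; that leaves 0.4 kcal/mol, which is inside the margin.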